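The bonds to be made and broken stand in the reaction as drawn: `N#Cc1cccc([N:2]=[N+:4]=[N-:9])c1.c1cc([C:8]#[CH:6])co1>>N#Cc1cccc(-[n:2]2[n:4][n:9][c:8](-c3ccoc3)[cH:6]2)c1`. N2-C6 forms and N9-C8 forms, and no bond is drawn as breaking. N2 is the azide nitrogen that carries the benzene ring with its cyano group, N4 is the central nitrogen with the formal positive charge, and N9 is the end nitrogen with the formal negative charge. In the alkyne, C6 is the end carbon with its hydrogen, and C8 is the carbon that carries the furan ring.

What kind of step joins these two molecules? As drawn, from left to right, this step is a 1,3-dipolar cycloaddition of an azide to an alkyne. The product holds a five-membered ring of three nitrogens and two carbons. The benzene ring is bonded to N2 and the furan ring to C8, and C6 keeps its hydrogen.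

Where do the energies of this step come from? The saddle point and the minima on both sides were optimised at B3LYP-D3(BJ)/def2-SVP, and every other level named below is a single point on those geometries. The level is B3LYP-D3(BJ)/def2-SVP in the gas phase, the energies are given in electronic energy and a barrier is counted from the separated molecules, unless something else is named.

What does going from the geometry's own level to each of the others do to the barrier of this one saddle point? The levels come in the order of their names: the one that keeps the basis set, then the one that keeps the functional and takes another basis set, and last the one with another functional and another basis set. For the level that keeps the basis set, with B3LYP-D3(BJ)/def2-SVP as the reference, B3LYP/def2-SVP//B3LYP-D3(BJ)/def2-SVP gives a barrier, counted from the separated molecules, that is 5.6 kcal/mol higher, in electronic energy in the gas phase. For the level that takes another basis set, with B3LYP-D3(BJ)/def2-SVP as the reference, B3LYP-D3(BJ)/6-31G(d)//B3LYP-D3(BJ)/def2-SVP gives a barrier, counted from the separated molecules, that is 1.4 kcal/mol lower, in electronic energy in the gas phase. For the level that changes both, with B3LYP-D3(BJ)/def2-SVP as the reference, M06-2X/def2-TZVP//B3LYP-D3(BJ)/def2-SVP gives a barrier, counted from the separated molecules, that is 8.6 kcal/mol higher, in electronic energy in the gas phase.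

How high is the barrier itself at each of them? The calculation gives the reference level a barrier of 14.0 kcal/mol at B3LYP-D3(BJ)/def2-SVP in the gas phase, in electronic energy, above the separated molecules. The level that keeps the basis set yields a barrier of 19.6 kcal/mol at B3LYP/def2-SVP//B3LYP-D3(BJ)/def2-SVP in the gas phase, in electronic energy, above the separated molecules. The change of basis set brings a barrier of 12.6 kcal/mol at B3LYP-D3(BJ)/6-31G(d)//B3LYP-D3(BJ)/def2-SVP in the gas phase, in electronic energy, above the separated molecules. The change of both comes out with a barrier of 22.6 kcal/mol at M06-2X/def2-TZVP//B3LYP-D3(BJ)/def2-SVP in the gas phase, in electronic energy, above the separated molecules.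

And what is the reaction energy, from the two separate molecules to the product, at these levels? The order of levels stays as it was. The reference level has a reaction energy of -71.0 kcal/mol at B3LYP-D3(BJ)/def2-SVP in the gas phase, in electronic energy, between the separate, relaxed molecules of the two sides. The level that keeps the basis set yields a reaction energy of -65.2 kcal/mol at B3LYP/def2-SVP//B3LYP-D3(BJ)/def2-SVP in the gas phase, in electronic energy, between the separate, relaxed molecules of the two sides. The change of basis set brings a reaction energy of -72.8 kcal/mol at B3LYP-D3(BJ)/6-31G(d)//B3LYP-D3(BJ)/def2-SVP in the gas phase, in electronic energy, between the separate, relaxed molecules of the two sides. The change of both comes out with a reaction energy of -67.9 kcal/mol at M06-2X/def2-TZVP//B3LYP-D3(BJ)/def2-SVP in the gas phase, in electronic energy, between the separate, relaxed molecules of the two sides.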